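Question: how does the step `CC/[C:4](=[N:2]\C)[C:9](C)=[N+:3]=[N-:5]>>CC[c:4]1[n:2](C)[n:5][n:3][c:9]1C` run from its reactant end to its product end, where does its transition state lie, and how high is its barrier?

The answer starts at the reactant end of the path, with the open chain `CC/[C:4](=[N:2]\C)[C:9](C)=[N+:3]=[N-:5]`. Five atoms form its backbone, in the sequence N2, C4, C9, N3, N5. N2 carries a methyl group and is joined to C4 by a double bond. C4 also bears an ethyl group and is joined to C9 by a single bond. C9 carries a methyl group and is joined by a double bond to N3, which bears the positive formal charge. N3 is in turn joined by a double bond to N5, which bears the negative formal charge. N2 and N5 stand at the two ends of the backbone, and they share no bond in this structure.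

The product is `CC[c:4]1[n:2](C)[n:5][n:3][c:9]1C`, and its drawing has a five-membered ring. Read around that ring, the atoms are C4, N2, N5, N3 and C9, and each of the three substituents stays on its original atom. The one new bond as drawn is N2-N5, which closes the ring. C4-C9, a single bond in the open chain, gains double-bond character in the ring.

The step drawn here, read from left to right, is a ring closure of an alpha-diazoimine to a 1,2,3-triazole.

Two conventions apply to what comes next. For the energies, energies are given in electronic energy at B3LYP-D3(BJ)/def2-SVP in the gas phase, unless something else is named, and a barrier is counted from the minimum at the reactant end of the path. For the bonds, the charges are IAO charges and the bond orders are of Wiberg's kind, in the IAO basis. The path runs in one stage.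

Where does the transition state lie? The transition state lies at 23% of the stretch of the path in which the bonds change. Judged by how far the bond changes have come, the transition state is early.

How high is the barrier? The climb comes out as a 5.0 kcal/mol barrier in electronic energy above the minimum at the reactant end of the path at B3LYP-D3(BJ)/def2-SVP in the gas phase. Beside it stands a 6.9 kcal/mol barrier in electronic energy above the minimum at the reactant end of the path at ωB97M-V/def2-TZVP//B3LYP-D3(BJ)/def2-SVP in the gas phase.

The atoms to look at now are N2 and N5, the two ends of the new bond: 25% into the stretch of the path in which the bonds change, the electronic energy at B3LYP-D3(BJ)/def2-SVP in the gas phase stands at 5.0 kcal/mol above the minimum at the reactant end of the path; N2-N5 is 2.35 Å long (bond order 0.26).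

At what point of the stretch is N2-N5 half changed? N2-N5 is half changed at 61% of the stretch of the path in which the bonds change.

The same two atoms, N2 and N5, are the ones to read again further on the path: 99% into the stretch of the path in which the bonds change, the electronic energy at B3LYP-D3(BJ)/def2-SVP in the gas phase stands at 22.3 kcal/mol below the minimum at the reactant end of the path; N2-N5 is 1.42 Å long (bond order 1.16).

At 99% of that stretch the path is not yet at its end: the energy there lies 6.4 kcal/mol above the minimum at the product end of the path. The step has a reaction energy of -28.7 kcal/mol in electronic energy between the minima at the two ends of the path at B3LYP-D3(BJ)/def2-SVP in the gas phase.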